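Three bonds are at stake in `c1ccc([N:8]=[C:9]=[N:7]c2ccccn2)nc1.[O:6]=[CH:5][OH:2]>>c1ccc([NH:8]/[C:9](=[N:7]/c2ccccn2)[O:6][CH:5]=[O:2])nc1`: N8-H2 and C9-O6 form, and O2-H2 breaks. As drawn, from left to right, this step is an addition of a carboxylic acid to a carbodiimide over a ring of six, giving the O-acylisourea. Partner A is `[C:9](=[N:8]c1ccccn1)=[N:7]c1ccccn1`, which bears N7, N8 and C9, and partner B is `[O:6]=[CH:5][OH:2]`, which bears H2, O2, C5 and O6. N7 and N8 each carry a pyridine ring, attached at the carbon next to the ring nitrogen. In partner B, O2 is the hydroxyl oxygen and O6 the carbonyl oxygen, so the oxygen that bonds to C9 is a different one from the oxygen that gives up H2. On the drawing, O6-C5 drops to a single bond, C5-O2 rises to a double bond and N8-C9 drops to a single bond.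

As a bench chemist I want to know how this shuffle is timed. Does H2 cross from O2 to N8 in one motion? Does O6 reach C9 in that same motion, and how far has it got while H2 is in mid-flight?

The optimised saddle point has N8-H2 at 1.24 Å and C9-O6 at 2.03 Å and O2-H2 at 1.25 Å at the transition state. Charges are IAO charges and bond orders are Wiberg bond orders in the IAO basis, at B3LYP-D3(BJ)/def2-SVP. On that footing, N8-H2 has covered 51% of the way to its product bond order at the transition state, and O2-H2 has covered 50% of the way to its product bond order. Along the path N8-H2 and O2-H2 change together. For the bond to carbon, C9-O6 has covered 29% of the way to its product bond order at the transition state. Where does this structure sit between the two ends? The saddle point is central, and the path runs in one stage.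

What actually moves at the saddle point? The mode has a single imaginary frequency of 1065i cm-1. In it, O2-H2 makes up 52% of the stretching of the three forming and breaking bonds in the imaginary mode, and N8-H2 makes up 47% of the stretching of the three forming and breaking bonds in the imaginary mode. In the same mode, C9-O6 makes up 1% of the stretching of the three forming and breaking bonds in the imaginary mode.

Now the cost. Unless something else is named, barriers are counted from the complex of the two partners and given in electronic energy, in the gas phase, at ωB97M-V/def2-TZVP//B3LYP-D3(BJ)/def2-SVP. How high is the climb? The calculation gives a barrier of 17.3 kcal/mol above the complex of the two partners, in electronic energy at ωB97M-V/def2-TZVP//B3LYP-D3(BJ)/def2-SVP in the gas phase. What does it take to bend each partner into shape? The electronic distortion energy of partner B at B3LYP-D3(BJ)/def2-SVP in the gas phase, 28.0 kcal/mol, is larger than that of partner A, 22.2 kcal/mol. Against that stands an electronic interaction energy of -46.8 kcal/mol between the two distorted partners at the transition state at B3LYP-D3(BJ)/def2-SVP in the gas phase. Where does the step end? The step closes with a reaction energy of -9.6 kcal/mol between the minima at the two ends of the path, in electronic energy at ωB97M-V/def2-TZVP//B3LYP-D3(BJ)/def2-SVP in the gas phase.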